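`[CH:3]#[N+:8][S-:2].C[C:7]1=[CH:5]CCC1=O`

On the alkene, C7 carries a methyl group and sits next to the ketone carbonyl, while C5 carries one hydrogen and a ring methylene. In the dipole, C3 carries one hydrogen and is triple-bonded to N8, which holds the positive formal charge and bears S2 with the negative one. The reaction as drawn is `[CH:3]#[N+:8][S-:2].C[C:7]1=[CH:5]CCC1=O>>C[C@@:7]12C(=O)CC[C@@H:5]1[S:2][N:8]=[CH:3]2`. C3-C7 forms and S2-C5 forms, so a new five-membered ring closes onto the cyclopentanone, and C7-C5 drops to a single bond while C3-N8 drops from a triple to a double bond.

The step drawn here, read from left to right, is a 1,3-dipolar cycloaddition of a nitrile sulfide to an alkene.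

The forecaster reasoned that a nitrile sulfide was a high-energy, weakly bound dipole. Addition to an activated alkene should be facile, and the forecaster thought the lost enone conjugation would add slightly to the barrier. The methyl group on C7 should have a small net effect on it. The forecaster expected a strongly exothermic step. It reasoned that two sigma bonds would replace two pi bonds, one of them in a fragile dipole. Sulfur would also end up as a well-bound divalent ring atom. The lost conjugation and the fused ring should cost something in return.

Convention for these notes: barriers are counted from the separated molecules; unless something else is named they are given in electronic energy, in the gas phase, at ωB97M-V/def2-TZVP//B3LYP-D3(BJ)/def2-SVP. The calculation gives a 7.5 kcal/mol barrier in electronic energy above the separated molecules at ωB97M-V/def2-TZVP//B3LYP-D3(BJ)/def2-SVP in the gas phase. On the barrier itself, the blind forecast of 14.0 kcal/mol for the barrier in electronic energy above the separated molecules at ωB97M-V/def2-TZVP//B3LYP-D3(BJ)/def2-SVP in the gas phase was 6.5 kcal/mol too high.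

Now the kind of energy, same saddle point each time. Zero-point energy makes it a 9.0 kcal/mol barrier in electronic energy with zero-point energy above the separated molecules at ωB97M-V/def2-TZVP//B3LYP-D3(BJ)/def2-SVP in the gas phase. Enthalpy brings an 8.0 kcal/mol barrier in enthalpy above the separated molecules at ωB97M-V/def2-TZVP//B3LYP-D3(BJ)/def2-SVP in the gas phase. The harmonic treatment then yields a 20.4 kcal/mol barrier in free energy (harmonic, 1 atm) above the separated molecules at ωB97M-V/def2-TZVP//B3LYP-D3(BJ)/def2-SVP in the gas phase. Low modes after Grimme means that each vibration's entropy lies between that of a harmonic oscillator and that of a free rotor, the softer vibrations sitting closer to the rotor, while zero-point energy and enthalpy stay harmonic. That treatment yields a 20.6 kcal/mol barrier in free energy (low modes after Grimme, 1 atm) above the separated molecules at ωB97M-V/def2-TZVP//B3LYP-D3(BJ)/def2-SVP in the gas phase. Changing the standard state, the harmonic count comes to an 18.5 kcal/mol barrier in free energy (harmonic, 1 M) above the separated molecules at ωB97M-V/def2-TZVP//B3LYP-D3(BJ)/def2-SVP in the gas phase. The Grimme count comes to an 18.7 kcal/mol barrier in free energy (low modes after Grimme, 1 M) above the separated molecules at ωB97M-V/def2-TZVP//B3LYP-D3(BJ)/def2-SVP in the gas phase.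

Next, the starting point of the count. The two partners also form a complex, and from there the calculation has a 14.6 kcal/mol barrier in electronic energy above the complex of the two partners at ωB97M-V/def2-TZVP//B3LYP-D3(BJ)/def2-SVP in the gas phase. The same zero with Grimme's low modes has a 16.8 kcal/mol barrier in free energy (low modes after Grimme, 1 atm) above the complex of the two partners at ωB97M-V/def2-TZVP//B3LYP-D3(BJ)/def2-SVP in the gas phase. As for the gap between the two zeros, counted from the complex of the two partners the barrier in electronic energy at B3LYP-D3(BJ)/def2-SVP in the gas phase is 8.7 kcal/mol higher than counted from the separated molecules. One caution: in a basis of this size each partner borrows the other's basis functions once the two are close, which lowers the complex and the transition state by a few kcal/mol against the separated molecules (basis-set superposition).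

Now where the step leads. The step has a reaction energy in electronic energy between the separate, relaxed molecules of the two sides at ωB97M-V/def2-TZVP//B3LYP-D3(BJ)/def2-SVP in the gas phase that comes to -47.4 kcal/mol. The blind forecast of -42.0 kcal/mol for the reaction energy in electronic energy between the separate, relaxed molecules of the two sides at ωB97M-V/def2-TZVP//B3LYP-D3(BJ)/def2-SVP in the gas phase was 5.4 kcal/mol too high. The path has a reaction energy in electronic energy between the minima at the two ends of the path at ωB97M-V/def2-TZVP//B3LYP-D3(BJ)/def2-SVP in the gas phase that comes to -40.4 kcal/mol. The same path has a reaction energy in electronic energy between the minima at the two ends of the path at B3LYP-D3(BJ)/def2-SVP in the gas phase that comes to -31.5 kcal/mol.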